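Question: how high is the barrier, how long is the forming bond at the transition state, and where on the path does the transition state lie, when `C/C(N)=C\C(O)=C/O` closes to `C[C@]1(N)C=C(O)[C@H]1O`?

The forecaster pictured the step as a thermal ring closure of a conjugated diene with four electrons. It reasoned that the two terminal carbons would twist toward one another until they bond, and that this twisting would set the two new stereocentres.

The drawn structures show what has to happen. In `C/[C:4](N)=[CH:8]\[C:9](O)=[CH:7]/O` the carbon C4 bears a methyl group and an amino group, C7 bears a hydroxyl group, and C9 bears a second hydroxyl group. C4-C7 forms, and a ring of four atoms closes. C9-C7 drops to a single bond, C4-C8 drops to a single bond, and C9-C8 rises to a double bond. No bond breaks.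

The forecaster thought that the amino and hydroxyl groups would stabilise the open chain through conjugation. It reasoned that this conjugation should be given up when C4 and C7 become saturated ring carbons. The forecaster concluded that the closure would therefore be uphill. It inferred that an uphill step should push the transition state toward the product side, and that the new bond would already be well advanced there. The forecaster assumed that the substituents would offer no polarisation to ease the closure. It expected the barrier to stay in the range usual for closures of this kind, and it expected the lost conjugation to raise the barrier somewhat.

Now the geometry of the calculation. The path runs in one stage. The saddle point shows C4-C7 at 2.25 Å at the transition state, and the finished ring has C4-C7 at 1.60 Å at the product end of the path. For the electronic side, the bond orders are of Wiberg's kind, in the IAO basis and the charges are IAO charges, at B3LYP-D3(BJ)/def2-SVP. The calculation gives a C4-C7 bond order of 0.39 at the transition state, and C4-C7 stands at 40% of its change in bond order. Around the ring it gives a C9-C7 bond order of 1.28, a C9-C8 bond order of 1.50 and a C4-C8 bond order of 1.20. On polarisation, the open chain has C4 with a charge of 0.16 e at the reactant end of the path and C7 with a charge of -0.03 e. The saddle point has C4 with a charge of 0.21 e at the transition state and C7 with a charge of -0.08 e.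

The energies come next, and for them the level is ωB97M-V/def2-TZVP//B3LYP-D3(BJ)/def2-SVP in the gas phase and the energies are given in electronic energy, unless something else is named; a barrier is counted from the minimum at the reactant end of the path. The calculation gives a barrier of 40.7 kcal/mol in electronic energy above the minimum at the reactant end of the path at ωB97M-V/def2-TZVP//B3LYP-D3(BJ)/def2-SVP in the gas phase. For the closure as a whole it gives a reaction energy of 6.4 kcal/mol in electronic energy between the minima at the two ends of the path at ωB97M-V/def2-TZVP//B3LYP-D3(BJ)/def2-SVP in the gas phase.

The verdicts go item by item. On the height of the climb: the blind forecast of 39.0 kcal/mol for the barrier in electronic energy above the minimum at the reactant end of the path at ωB97M-V/def2-TZVP//B3LYP-D3(BJ)/def2-SVP in the gas phase came out 1.7 kcal/mol too low, which counts as a hit. On the length of the new bond: the blind forecast of 2.15 Å for C4-C7 at the transition state came out 0.10 Å too short, which counts as a hit. On the place of the saddle point along the path: the blind forecast that the transition state would be late does not hold: this is an early transition state.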